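Notes on this one start from the drawing: `CC/[CH:9]=[N+:3](/C)[O-:1].C[C:8](C(=O)C(F)(F)F)=[CH2:2]>>CC[C@@H:9]1[N:3](C)[O:1][C@:8](C)(C(=O)C(F)(F)F)[CH2:2]1`. On the left partner, C9 carries an ethyl group and one hydrogen and is double-bonded to N3. N3 also carries a methyl group and O1; it has the formal plus charge, and O1 has the formal minus charge. On the other partner, C2 is a plain methylene end. C8, at the other end of that double bond, carries a methyl group and a trifluoroacetyl group, and it has no hydrogen.

Two bonds form, C9-C2 and O1-C8. C9-N3 drops to a single bond, and C2-C8 drops to a single bond. The product is a five-membered ring with oxygen and nitrogen bonded to each other, and it has no formal charges. Both C9 and C8 are stereocentres as drawn.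

As drawn, from left to right, this step is a 1,3-dipolar cycloaddition of a nitrone to an alkene. The transition state in the calculation is exo, with the carbonyl of the trifluoroacetyl group s-cis to the reacting C2-C8 double bond.

Note to self: one saddle point can carry several correct barrier numbers, and each needs its label attached. How high is the climb to this saddle point? Does that figure stay put when the level changes on the same geometries? Where does the step end up?

Energies from here on take the setting, unless another is named: electronic energy, ωB97M-V/def2-TZVP//B3LYP-D3(BJ)/def2-SVP, the gas phase, with a barrier measured from the separated molecules. The climb comes out as a barrier of 11.4 kcal/mol in electronic energy above the separated molecules at ωB97M-V/def2-TZVP//B3LYP-D3(BJ)/def2-SVP in the gas phase.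

Now the levels, side by side: the barrier in electronic energy above the separated molecules in the gas phase, always with the saddle point and the minima on both sides as optimised at B3LYP-D3(BJ)/def2-SVP, comes to 3.5 kcal/mol at B3LYP-D3(BJ)/def2-SVP, 13.2 kcal/mol at B3LYP/6-31G(d), 3.7 kcal/mol at B3LYP-D3(BJ)/6-31G(d), 2.1 kcal/mol at PBE0-D3(BJ)/def2-SVP and 11.4 kcal/mol at ωB97M-V/def2-TZVP.

Next, each shift against the level that supplied the geometries. For the first comparison, in electronic energy in the gas phase, the change from B3LYP-D3(BJ)/def2-SVP to B3LYP/6-31G(d)//B3LYP-D3(BJ)/def2-SVP raises the barrier, counted from the separated molecules, by 9.7 kcal/mol. For the second, in electronic energy in the gas phase, the change from B3LYP-D3(BJ)/def2-SVP to B3LYP-D3(BJ)/6-31G(d)//B3LYP-D3(BJ)/def2-SVP moves the barrier, counted from the separated molecules, by 0.2 kcal/mol: the two values count as about the same. For the third, in electronic energy in the gas phase, the change from B3LYP-D3(BJ)/def2-SVP to PBE0-D3(BJ)/def2-SVP//B3LYP-D3(BJ)/def2-SVP lowers the barrier, counted from the separated molecules, by 1.4 kcal/mol.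

Last, the destination of the step, the ring on the right of the drawing. The step has a -12.0 kcal/mol reaction energy in electronic energy between the minima at the two ends of the path at B3LYP-D3(BJ)/def2-SVP in the gas phase. The step also has a -20.2 kcal/mol reaction energy in electronic energy between the minima at the two ends of the path at ωB97M-V/def2-TZVP//B3LYP-D3(BJ)/def2-SVP in the gas phase.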